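The bonds to be made and broken can be read from the drawing `C[S@:4]([CH2:9][C:1](Cl)=[CH2:2])=[N:6]C(=O)C(F)F>>C[S:4][N:6](C(=O)C(F)F)[CH2:2][C:1](Cl)=[CH2:9]`: C2-N6 forms and C9-S4 breaks. In the same step, C1-C9 rises to a double bond, and C2-C1 and S4-N6 each drop to a single bond. The three carbons C9, C1 and C2 stay joined in a chain, and the change lies in which end carries a heteroatom: on the left C9 is bonded to S4, on the right C2 is bonded to N6. Chlorine stays on C1, the methyl group stays on S4, and S4 and N6 remain attached to each other on both sides of the arrow. The step drawn here, read from left to right, is a [2,3] rearrangement of an allyl sulfilimine to an N-allyl sulfenamide.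

The saddle point and the minima on both sides were optimised at B3LYP-D3(BJ)/def2-SVP in the gas phase; every other level below is a single point on those structures. How high does the saddle point stand above the reactant at each of these levels? What does the product come to relative to the reactant? And how far does each number lie from the value at the level of the geometry?

Unless something else is named, an energy here is an electronic energy at B3LYP-D3(BJ)/def2-SVP in the gas phase and a barrier is counted from the reactant at its lowest located minimum. For the structures as optimised, the calculation finds a barrier that comes to 13.4 kcal/mol in electronic energy above the reactant at its lowest located minimum at B3LYP-D3(BJ)/def2-SVP in the gas phase. With the functional kept and the basis set exchanged, the same saddle point carries a barrier that comes to 14.0 kcal/mol in electronic energy above the reactant at its lowest located minimum at B3LYP-D3(BJ)/6-31G(d)//B3LYP-D3(BJ)/def2-SVP in the gas phase. A second functional with a third basis set gives a barrier that comes to 19.9 kcal/mol in electronic energy above the reactant at its lowest located minimum at M06-2X/6-311+G(d,p)//B3LYP-D3(BJ)/def2-SVP in the gas phase. Three further levels share one basis set and differ in functional. The first of them assigns the step a barrier that comes to 20.5 kcal/mol in electronic energy above the reactant at its lowest located minimum at PBE0-D3(BJ)/def2-TZVP//B3LYP-D3(BJ)/def2-SVP in the gas phase. The second assigns it a barrier that comes to 23.8 kcal/mol in electronic energy above the reactant at its lowest located minimum at ωB97M-V/def2-TZVP//B3LYP-D3(BJ)/def2-SVP in the gas phase. The third brings a barrier that comes to 23.2 kcal/mol in electronic energy above the reactant at its lowest located minimum at ωB97X-D/def2-TZVP//B3LYP-D3(BJ)/def2-SVP in the gas phase.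

Now the product side, in the same order of levels. The step as optimised comes with a -24.2 kcal/mol reaction energy in electronic energy between the reactant and the product, each at its lowest located minimum at B3LYP-D3(BJ)/def2-SVP in the gas phase. The exchange of basis set brings a -21.9 kcal/mol reaction energy in electronic energy between the reactant and the product, each at its lowest located minimum at B3LYP-D3(BJ)/6-31G(d)//B3LYP-D3(BJ)/def2-SVP in the gas phase. The second functional, with its own basis set, has a -21.5 kcal/mol reaction energy in electronic energy between the reactant and the product, each at its lowest located minimum at M06-2X/6-311+G(d,p)//B3LYP-D3(BJ)/def2-SVP in the gas phase. The three levels that share a basis set then supply a -14.3 kcal/mol reaction energy in electronic energy between the reactant and the product, each at its lowest located minimum at PBE0-D3(BJ)/def2-TZVP//B3LYP-D3(BJ)/def2-SVP in the gas phase, a -16.5 kcal/mol reaction energy in electronic energy between the reactant and the product, each at its lowest located minimum at ωB97M-V/def2-TZVP//B3LYP-D3(BJ)/def2-SVP in the gas phase and a -16.4 kcal/mol reaction energy in electronic energy between the reactant and the product, each at its lowest located minimum at ωB97X-D/def2-TZVP//B3LYP-D3(BJ)/def2-SVP in the gas phase.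

What remains is the distance of each level from the geometry's own, barrier by barrier, in the same order. For the exchange of basis set, with B3LYP-D3(BJ)/def2-SVP as the reference, B3LYP-D3(BJ)/6-31G(d)//B3LYP-D3(BJ)/def2-SVP moves the barrier, counted from the reactant at its lowest located minimum, by no more than 0.6 kcal/mol, in electronic energy in the gas phase: the two values count as about the same. For the second functional, with B3LYP-D3(BJ)/def2-SVP as the reference, M06-2X/6-311+G(d,p)//B3LYP-D3(BJ)/def2-SVP gives a barrier, counted from the reactant at its lowest located minimum, that is 6.5 kcal/mol higher, in electronic energy in the gas phase. For the first of the three levels sharing one basis set, with B3LYP-D3(BJ)/def2-SVP as the reference, PBE0-D3(BJ)/def2-TZVP//B3LYP-D3(BJ)/def2-SVP gives a barrier, counted from the reactant at its lowest located minimum, that is 7.1 kcal/mol higher, in electronic energy in the gas phase. For the second of them, with B3LYP-D3(BJ)/def2-SVP as the reference, ωB97M-V/def2-TZVP//B3LYP-D3(BJ)/def2-SVP gives a barrier, counted from the reactant at its lowest located minimum, that is 10.4 kcal/mol higher, in electronic energy in the gas phase. For the third, with B3LYP-D3(BJ)/def2-SVP as the reference, ωB97X-D/def2-TZVP//B3LYP-D3(BJ)/def2-SVP gives a barrier, counted from the reactant at its lowest located minimum, that is 9.8 kcal/mol higher, in electronic energy in the gas phase.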